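Which bonds change between which labelled atoms, and what does each reacting atom carry, in the reaction `COC(=O)C[C:8]#[N+:3][S-:2].CC(C)(C)[C:9]#[CH:5]>>COC(=O)C[c:8]1[n:3][s:2][c:9](C(C)(C)C)[cH:5]1`?

As drawn, from left to right, this step is a 1,3-dipolar cycloaddition of a nitrile sulfide to an alkyne.

Two bonds have to be made, C8-C5 and S2-C9, and no bond has to break outright. C8-N3 and C5-C9, each a triple bond as drawn, stay bonded and end as bonds of a ring.

The nitrile sulfide `COC(=O)C[C:8]#[N+:3][S-:2]` offers a chain of three atoms, C8, N3 and S2. C8 is triple-bonded to N3 and N3 is single-bonded to S2; as drawn, N3 carries the formal positive charge and S2 the formal negative charge. C8 carries a methylene group, and that methylene carries a methyl ester group.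

The alkyne `[CH:5]#[C:9]C(C)(C)C` offers two carbons, C5 and C9, joined by the triple bond. C5 is the terminal carbon and carries one hydrogen. C9 is the internal carbon and carries a tert-butyl group.

The drawn product pairs the ends in one way: C8, the carbon end of the nitrile sulfide, is joined to C5, the end of the alkyne with the hydrogen, and S2, the sulfur end, is joined to C9, the end with the tert-butyl group.

In the product `COC(=O)C[c:8]1[cH:5][c:9](C(C)(C)C)[s:2][n:3]1`, the new bonds C8-C5 and S2-C9 close a five-membered ring of C8, N3, S2, C9 and C5, and the two formal charges are gone. C8 bears the methylene group with its ester, C9 the tert-butyl group and C5 its hydrogen, while N3 and S2 bear nothing beyond their ring bonds.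

B3LYP-D3(BJ)/def2-SVP, gas phase, for energies, geometries and harmonic frequencies alike; in this class two molecules meet at the saddle point, and both barriers count from the separated molecules.

Added here is the change in zero-point energy, the energy that a molecule's vibrations keep even at absolute zero.

The barrier goes from 4.1 kcal/mol in electronic energy to 5.0 kcal/mol with zero-point energy: by +0.9 kcal/mol.

337 reactions counted for the class: a median correction of +0.5 kcal/mol, four in five between +0.3 kcal/mol and +0.8 kcal/mol.

Adding 0.5 kcal/mol to the electronic barrier of each of these reactions gave the one with zero-point energy to within 0.3 kcal/mol in at least four cases in five: the margin to keep.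

For this reaction the sum is 4.6 kcal/mol, the computed barrier 5.0 kcal/mol: a gap of 0.4 kcal/mol, outside the margin.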